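The ring of atoms in which the bonds change is assembled from two molecules, as the reaction drawn here makes plain: `O=C[C:5]([CH:2]=[CH2:1])=[CH2:9].N#Cc1cccc([CH:3]=[O:7])c1>>N#Cc1cccc([C@H:3]2[CH2:1][CH:2]=[C:5](C=O)[CH2:9][O:7]2)c1`. Going round it, the atoms run C1, C2, C5, C9, O7 and C3, and at the saddle point these reacting atoms form a ring of six atoms, with an exo transition state. As drawn, from left to right, this step is a hetero-Diels-Alder reaction of a diene with a heterodienophile.

The drawing shows what has to happen. The methylene end C1 meets the carbonyl carbon C3, which carries the cyano-substituted benzene ring, and C1-C3 forms. The other methylene end, C9 on C5, meets the carbonyl oxygen O7, and C9-O7 forms. C1-C2, C5-C9 and C3-O7 each drop to a single bond, while C2-C5 rises to a double bond. The aldehyde group on C5 stays in place and ends up on the new ring.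

The saddle point and the minima on both sides were optimised at B3LYP-D3(BJ)/def2-SVP, and every other level here is a single point on those geometries. How high is the barrier, and what number does each further level assign to it? Unless something else is named, an energy here is an electronic energy at B3LYP-D3(BJ)/def2-SVP in the gas phase and a barrier is counted from the separated molecules. The geometry's own level places the saddle point at a barrier that comes to 17.2 kcal/mol in electronic energy above the separated molecules at B3LYP-D3(BJ)/def2-SVP in the gas phase. A single point that keeps the basis set and changes the functional yields a barrier that comes to 14.9 kcal/mol in electronic energy above the separated molecules at PBE0-D3(BJ)/def2-SVP//B3LYP-D3(BJ)/def2-SVP in the gas phase. A single point that changes both functional and basis set yields a barrier that comes to 21.7 kcal/mol in electronic energy above the separated molecules at M06-2X/def2-TZVP//B3LYP-D3(BJ)/def2-SVP in the gas phase.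

Now the two ends of the step, the separated reactants and the closed ring. The geometry's own level assigns a reaction energy of -27.4 kcal/mol in electronic energy between the separate, relaxed molecules of the two sides at B3LYP-D3(BJ)/def2-SVP in the gas phase. Next stands a reaction energy of -36.6 kcal/mol in electronic energy between the separate, relaxed molecules of the two sides at PBE0-D3(BJ)/def2-SVP//B3LYP-D3(BJ)/def2-SVP in the gas phase. The third entry is a reaction energy of -29.6 kcal/mol in electronic energy between the separate, relaxed molecules of the two sides at M06-2X/def2-TZVP//B3LYP-D3(BJ)/def2-SVP in the gas phase.

How far does each single point lie from the geometry's own level for this one saddle point? With the change of functional alone, going from B3LYP-D3(BJ)/def2-SVP to PBE0-D3(BJ)/def2-SVP//B3LYP-D3(BJ)/def2-SVP, in electronic energy in the gas phase, lowers the barrier, counted from the separated molecules, by 2.3 kcal/mol. With functional and basis set both changed, going from B3LYP-D3(BJ)/def2-SVP to M06-2X/def2-TZVP//B3LYP-D3(BJ)/def2-SVP, in electronic energy in the gas phase, raises the barrier, counted from the separated molecules, by 4.5 kcal/mol.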